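`[N-:6]=[N+:5]=[O:1].CC(=O)[C:9]1=[CH:4]CCCC1`

The ring in which the bonds change has five atoms at the saddle point, O1, N5, N6, C4 and C9, and the step that builds it is drawn as `[N-:6]=[N+:5]=[O:1].CC(=O)[C:9]1=[CH:4]CCCC1>>CC(=O)[C@:9]12CCCC[C@H:4]1[N:6]=[N:5][O:1]2`. The step drawn here, read from left to right, is a 1,3-dipolar cycloaddition of nitrous oxide to an alkene. Read along the chain of nitrous oxide, O1 stands at one end, N6 at the other and N5 between them, with a formal positive charge on N5 and a formal negative charge on N6. In the alkene, C9 carries the carbonyl group of the side chain and C4 carries a hydrogen; both belong to a carbon ring of six atoms as drawn, which stays closed through the step. Two bonds form: O1-C9 and N6-C4. C9-C4 drops to a single bond, and O1-N5 drops to a single bond. The formal charges of the chain are gone in the product, where N5 and N6 are joined by a double bond. At the saddle point the carbonyl group on C9 is s-cis: its oxygen lies on the same side of its bond to C9 as the double bond C9-C4.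

The saddle point and the minima on both sides were optimised at B3LYP-D3(BJ)/def2-SVP, in gas phase, and every other level in this discussion is a single point on those structures. What stands open is a matter of numbers. How high is the barrier at the geometry's own level? How far does the figure differ at each of the other levels? And what energy does each level assign to the step as a whole? The level is B3LYP-D3(BJ)/def2-SVP in the gas phase and the energies are given in electronic energy, unless something else is named; a barrier is counted from the separated molecules.

Two single points share one basis set, and they come first. In electronic energy in the gas phase, the change from B3LYP-D3(BJ)/def2-SVP to B3LYP/6-31G(d)//B3LYP-D3(BJ)/def2-SVP raises the barrier, counted from the separated molecules, by 4.7 kcal/mol. Next, in electronic energy in the gas phase, the change from B3LYP-D3(BJ)/def2-SVP to B3LYP-D3(BJ)/6-31G(d)//B3LYP-D3(BJ)/def2-SVP lowers the barrier, counted from the separated molecules, by 1.8 kcal/mol. A third single point keeps the functional and the dispersion term of the geometry's own level and takes another basis set. For that single point, in electronic energy in the gas phase, the change from B3LYP-D3(BJ)/def2-SVP to B3LYP-D3(BJ)/def2-TZVP//B3LYP-D3(BJ)/def2-SVP raises the barrier, counted from the separated molecules, by 4.3 kcal/mol. Two further single points bring in other functionals. With the first of them, in electronic energy in the gas phase, the change from B3LYP-D3(BJ)/def2-SVP to PBE0-D3(BJ)/def2-SVP//B3LYP-D3(BJ)/def2-SVP moves the barrier, counted from the separated molecules, by 0.3 kcal/mol, which counts as about the same. With the second, in electronic energy in the gas phase, the change from B3LYP-D3(BJ)/def2-SVP to ωB97X-D/def2-TZVP//B3LYP-D3(BJ)/def2-SVP raises the barrier, counted from the separated molecules, by 8.8 kcal/mol.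

What, then, are the barriers themselves, in the same order of levels? Keeping the structures of the saddle point and of the minima on both sides as B3LYP-D3(BJ)/def2-SVP gave them, the barrier in electronic energy above the separated molecules in the gas phase is 25.2 kcal/mol at B3LYP-D3(BJ)/def2-SVP, 29.9 kcal/mol at B3LYP/6-31G(d), 23.4 kcal/mol at B3LYP-D3(BJ)/6-31G(d), 29.5 kcal/mol at B3LYP-D3(BJ)/def2-TZVP, 25.5 kcal/mol at PBE0-D3(BJ)/def2-SVP and 34.0 kcal/mol at ωB97X-D/def2-TZVP.

Now the step as a whole, from the separate molecules of one side to those of the other. The geometry's own level assigns it a reaction energy of -4.4 kcal/mol in electronic energy between the separate, relaxed molecules of the two sides at B3LYP-D3(BJ)/def2-SVP in the gas phase. The two single points that share a basis set give a reaction energy of -1.9 kcal/mol in electronic energy between the separate, relaxed molecules of the two sides at B3LYP/6-31G(d)//B3LYP-D3(BJ)/def2-SVP in the gas phase and a reaction energy of -8.2 kcal/mol in electronic energy between the separate, relaxed molecules of the two sides at B3LYP-D3(BJ)/6-31G(d)//B3LYP-D3(BJ)/def2-SVP in the gas phase. Then come a reaction energy of 0.3 kcal/mol in electronic energy between the separate, relaxed molecules of the two sides at B3LYP-D3(BJ)/def2-TZVP//B3LYP-D3(BJ)/def2-SVP in the gas phase, a reaction energy of -8.8 kcal/mol in electronic energy between the separate, relaxed molecules of the two sides at PBE0-D3(BJ)/def2-SVP//B3LYP-D3(BJ)/def2-SVP in the gas phase and a reaction energy of -4.1 kcal/mol in electronic energy between the separate, relaxed molecules of the two sides at ωB97X-D/def2-TZVP//B3LYP-D3(BJ)/def2-SVP in the gas phase.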